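Student: For the step `CC(=O)N1[CH2:5][CH:8]=[C:7](Cc2ccccc2)[CH2:1]1>>CC(=O)n1[cH:5][cH:8][c:7](Cc2ccccc2)[cH:1]1.[H][H]`, how high is the barrier, and what does the transition state look like?

Tutor: Begin with what the forecaster had in hand. The forecaster could see the structures and the bonds that change, and it could see no energy, no length and no bond order from the calculation. So read the structures the same way. On the left stands a five-membered ring of one nitrogen and four carbons, with an acetyl group on the nitrogen. C1 and C5 are the two ring carbons bonded to that nitrogen. H1 sits on C1 and H5 sits on C5. Between them lie C7 and C8, joined by the ring's double bond, and C7 carries the benzyl group. On the right the same five ring atoms form a pyrrole ring, the acetyl group stays on the nitrogen and the benzyl group stays on C7. Beside that ring stands a molecule of dihydrogen. As drawn, H5-H1 forms, while H5-C5 and C1-H1 break.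

The step drawn here, read from left to right, is a loss of dihydrogen from a five-membered ring (a 1,4-elimination across the ring).

From these structures the forecaster reasoned toward a barrier. It argued that two strong carbon-hydrogen bonds must be partly broken before H5-H1 pays anything back. It also argued that the two hydrogens must come well inside their van der Waals contact. Those two costs should make the barrier high, and the gain of the pyrrole ring should bring it down from that of an acyclic case. The forecaster judged the benzyl group too remote to tell the two hydrogens apart, so it expected C1-H1 and H5-C5 to stretch to a similar degree. H5-H1 should still be appreciably longer at the top than in free dihydrogen. The forecaster concluded that bond breaking and bond making would stand level, with the transition state central.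

Now we can turn to the calculation, and the height of the climb comes first. Unless the sentence names something else, read every energy as electronic energy at ωB97M-V/def2-TZVP on geometries from B3LYP-D3(BJ)/def2-SVP in the gas phase and every barrier as measured from the reactant at its lowest located minimum. On the geometries optimised at B3LYP-D3(BJ)/def2-SVP, the saddle point's and those of the minima on both sides, the barrier in electronic energy above the reactant at its lowest located minimum in the gas phase comes to 58.5 kcal/mol at B3LYP-D3(BJ)/def2-SVP, 63.0 kcal/mol at B3LYP/6-31G(d), 58.1 kcal/mol at PBE0-D3(BJ)/def2-SVP, 58.2 kcal/mol at PBE0-D3(BJ)/def2-TZVP and 61.3 kcal/mol at ωB97M-V/def2-TZVP. The blind forecast of 48.0 kcal/mol for the barrier in electronic energy above the reactant at its lowest located minimum at ωB97M-V/def2-TZVP//B3LYP-D3(BJ)/def2-SVP in the gas phase proved 13.3 kcal/mol too low. The two ends of the step can be compared as well, and for them the calculation has a reaction energy of 17.8 kcal/mol in electronic energy between the separate, relaxed molecules of the two sides at ωB97M-V/def2-TZVP//B3LYP-D3(BJ)/def2-SVP in the gas phase.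

Next come the distances, beginning with the bond that forms. For H5-H1 the computed path ends with an H5-H1 distance of 0.76 Å at the product end of the path and passes through an H5-H1 distance of 1.09 Å at the transition state. The forecast of 1.05 Å for H5-H1 proved 0.04 Å too short, which counts as a hit. For C1-H1 the path opens with a C1-H1 distance of 1.11 Å at the reactant end of the path and reaches a C1-H1 distance of 1.52 Å at the transition state. The forecast of 1.55 Å for C1-H1 proved 0.03 Å too long, which counts as a hit. The other bond to carbon can be set beside it. H5-C5 at the transition state, 1.51 Å, and C1-H1, 1.52 Å, are about the same.

Distances tell only part of the story, so ask how far each bond has come. Charges are IAO charges and bond orders are Wiberg bond orders in the IAO basis, at B3LYP-D3(BJ)/def2-SVP. The three reacting bonds carry a bond order of 0.41 for H5-H1 at the transition state, a bond order of 0.47 for H5-C5 and a bond order of 0.47 for C1-H1. Inside the ring the calculation adds a bond order of 1.24 for C5-C8, a bond order of 1.21 for C7-C1 and a bond order of 1.60 for C8-C7. The hydrogens can be followed by their charges too, and the path holds a charge of 0.14 e on H5 at the reactant end of the path and a charge of -0.01 e on H5 at the transition state. Its partner has a charge of 0.12 e on H1 at the reactant end of the path and a charge of -0.01 e on H1 at the transition state.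

That leaves the look of the transition state. The path runs in one stage, and along the path C1-H1 and H5-C5 change together. H5-H1 stands at 41% of its change in bond order at the transition state, and H5-C5 stands at 49% of its change in bond order. C1-H1 stands at 49% of its change in bond order. C1-H1 and H5-C5 are about equally far along at the transition state. The calculation assigns the step a synchronicity of 0.94 at the transition state. The three forming and breaking bonds have made 46% of their change in bond order on average at the transition state. The blind forecast that the transition state would be central holds: the transition state is central.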